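The step `C=[C:7]=[C:1](C)[CH:3](N)[NH2:6]>>C=[C:7]1[C:1](C)([NH2:6])[CH:3]1N` has two amino groups on C3 and a methyl group on C1. In this step a carbon-carbon bond forms, a carbon-nitrogen bond forms, a carbon-nitrogen bond breaks and a carbon-carbon double bond becomes a single bond; the steps of its class, steps that start from one molecule, taken from two public data sets and computed anew, all share this pattern of bonds between the same elements. For the class it counts which bonds change and which of them share an atom, nothing else in the molecule; no member has more than 10 non-hydrogen atoms.

In the reactant, C3 is a saturated carbon with one hydrogen, N6 is one of its two amino nitrogens, and C3 is bonded to C1. C1 stands at one end of a chain of cumulated double bonds: it is doubly bonded to C7, and C7 is doubly bonded in turn to a terminal methylene carbon. C7 carries no hydrogen. The C3-N6 bond breaks and the C1-N6 bond forms, a shift of this amino group to the neighbouring carbon. The C3-C7 bond forms in the same step, and C1-C7 drops to a single bond. At the saddle point the reacting atoms form a ring of four atoms. The product `C=[C:7]1[CH:3](N)[C:1]1(C)[NH2:6]` has a new three-membered carbon ring made up of C1, C3 and C7. In it, C1 bears the methyl group and N6, C3 bears its hydrogen and the other amino group, and C7 bears the methylene carbon through an exocyclic double bond.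

Geometries from B3LYP-D3(BJ)/def2-SVP; on them electronic energies in the gas phase, barriers from the minimum at the reactant end of the path. Between B3LYP/def2-SVP and B3LYP-D3(BJ)/def2-SVP this step's barrier moves by -0.8 kcal/mol: from 70.0 kcal/mol to 69.2 kcal/mol. That move has a median of -0.7 kcal/mol in its class (182 steps computed alike) and runs from -1.8 kcal/mol to +0.2 kcal/mol in eight of ten: this step lies inside that span. The class moves by -0.7 kcal/mol in the median, by less than its allowance; on a single step the median may help or not; what carries over to a next step computed alike is the barrier at B3LYP/def2-SVP plus the class's median, with an allowance of 1.1 kcal/mol, as an estimate of the barrier at B3LYP-D3(BJ)/def2-SVP: the sum lay that near in eight of ten or more of the steps counted. Left as it stands, this step's 70.0 kcal/mol at B3LYP/def2-SVP lies 0.8 kcal/mol from its barrier at B3LYP-D3(BJ)/def2-SVP; once the median is added the distance is 0.1 kcal/mol (the sum: 69.3 kcal/mol): within the allowance. This step belongs to the 182 steps counted.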